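A: Take `CC1=C(O)CC1C` as drawn. It is a four-membered carbon ring with one double bond inside it and three groups hanging on it. With labels it is `C[CH:9]1[CH2:7][C:5]([OH:2])=[C:1]1C`. C1 bears a methyl group, C5 bears the hydroxyl group with O2, C7 is the methylene carbon, and C9 bears a hydrogen and the other methyl group. The double bond of the ring lies between C5 and C1. I propose to open the ring at the single bond opposite that double bond. The computed opening step does just that: in step 1 C9-C7 breaks.

B: Cutting one ring bond turns the four ring carbons into an open chain. How are the double bonds drawn in that chain?

A: The product is `C=C(O)/C(C)=C\C`, with labels `C/[CH:9]=[C:1](/C)[C:5]([OH:2])=[CH2:7]`. The ring is gone. C5-C7 rises to a double bond, C5-C1 drops to a single bond, and C1-C9 rises to a double bond. What stands there is a conjugated diene. C7 is a terminal methylene carbon, the hydroxyl group sits on C5, and C9 is an alkene carbon with one hydrogen and one methyl group. The slashes in the drawing fix the arrangement at the double bond that carries the two methyl groups.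

B: All the changing bonds lie among the ring carbons. How wide is the gap between C9 and C7 at the saddle point, and what bond order remains there?

A: At the transition state the reacting atoms form a ring of four atoms. A word on terms: by bond order is meant the Wiberg bond order in the IAO basis, by charge the IAO charge, at B3LYP-D3(BJ)/def2-SVP on the data set's geometries. The optimised saddle point has C9-C7 at 2.21 Å at the saddle point of step 1, with a C9-C7 bond order of 0.57.

B: And the three bonds that only change their order?

A: The calculation finds a C5-C7 bond order of 1.32, a C5-C1 bond order of 1.46 and a C1-C9 bond order of 1.31.

B: Then on to the diene. Before the labels carry over into the next step, say what they are worth.

A: Gladly, and in full.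

One atom, one label, from the first structure to the last: that is our bookkeeping. Among like atoms of a molecule the calculations do not say which one carries a label on.

A: Now read the diene. C5, C1 and C9 make a three-carbon stretch, with O2 on C5 and a double bond drawn at the C9 side. I propose a hydroxyl shift along that stretch. The computed second step is such a shift: in step 2 C9-O2 forms and C5-O2 breaks.

B: What does C5 become in a drawing where it has given up its oxygen?

A: The product is `C=C=C(C)[C@@H](C)O`, with labels `C[C@@H:9]([OH:2])[C:1](C)=[C:5]=[CH2:7]`. C5-C1 rises to a double bond and C1-C9 drops to a single bond. C5 has two double bonds in this drawing, one to C7 and one to C1: an allene. C9 is a carbon with four single bonds and four different groups on it: a hydrogen, a methyl group, the hydroxyl group and the allene carbon C1. The drawing marks C9 as a stereocentre.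

B: O2 is bonded to C5 in the reactant and to C9 in the product. What are its two distances at the saddle point?

A: The reacting atoms O2, C5, C1 and C9 form a ring of four atoms at the transition state. The optimised structure has 1.79 Å for C9-O2 and 1.68 Å for C5-O2 at the saddle point of step 2. To these lengths belong a C9-O2 bond order of 0.57 and a C5-O2 bond order of 0.61.

B: And the carbon frame?

A: The frame shows a C1-C9 bond order of 1.17 and a C5-C1 bond order of 1.46.

B: What is the balance of bonds for this road as a whole?

A: The labels give it.

From the first structure to the last, by the labels: C9-O2 is there at the end and was not at the start; C9-C7 and C5-O2 were there at the start and are not at the end.

B: How firmly is each saddle point tied to the two sides drawn for it?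

A: That comes with the sources of the numbers.

B: Then the energies. How high does this chain of steps stand, point by point, from its first structure to its last?

A: The conventions come before the numbers.

What is given here are electronic energies, without zero-point or thermal corrections, at B3LYP-D3/TZVP in the gas phase, and a barrier counts from the molecule before its step, optimised on its own. Energies: the RGD1 data set's own, at B3LYP-D3/TZVP; bond orders and charges: ours, at B3LYP-D3(BJ)/def2-SVP on its geometries; the set tied each saddle point to its reaction by a trained classifier and reports no path followed from any of them at a DFT level. The data set lists step 1 in the opposite direction: there the side told here as the reactant is listed as the product, and the barrier told here is counted from the data set's own energies of the saddle point and of that side. We have joined these steps, which the data set holds as separate entries: one entry's product is the next entry's reactant, and its energies in the two entries agree within 0.05 kcal/mol. The numbers do not say that a molecule would take this road. Step by step, in kcal/mol from the starting molecule, a minus sign for below: barrier 37.0, saddle point 37.0, product -7.6; barrier 76.4, saddle point 68.8, product 7.1.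

B: Stand at the open-chain diene and look in both directions.

A: In the calculation, from the product of step 1 it is 44.6 kcal/mol back over step 1's saddle point and 76.4 kcal/mol on over step 2's: the way back is the lower one.

B: Now the two steps set against each other.

A: By the computed barriers, step 2 has the largest barrier, 76.4 kcal/mol, which is also the largest rise to any later saddle point: judged by electronic energy, it is the slowest step of this chain.

B: The top of the profile.

A: On that point, the highest point of this chain is the saddle point of step 2, 68.8 kcal/mol above the starting molecule.

B: And the allene alcohol.

A: For that last structure, the end of this chain lies 7.1 kcal/mol above the starting molecule.

B: Show how the top is counted.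

A: The bookkeeping is this: step 2's barrier, 76.4 kcal/mol, is counted from the product of step 1, which lies 7.6 kcal/mol below the starting molecule: so the saddle point of step 2 lies 68.8 kcal/mol above the starting molecule.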